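`C[N:5]=[N+:6]=[N-:7].Clc1ccccc1C[C:3]#[CH:8]`

Bonds to make and break: N5-C8 and N7-C3 form and none breaks outright, as drawn in `C[N:5]=[N+:6]=[N-:7].Clc1ccccc1C[C:3]#[CH:8]>>C[n:5]1[n:6][n:7][c:3](Cc2ccccc2Cl)[cH:8]1`. The step drawn here, read from left to right, is a 1,3-dipolar cycloaddition of an azide to an alkyne. The azide is `C[N:5]=[N+:6]=[N-:7]`: a methyl group sits on N5, and the chain N5, N6, N7 is drawn with double bonds N5-N6 and N6-N7, a formal positive charge on N6 and a formal negative charge on N7. The alkyne is `[CH:8]#[C:3]Cc1ccccc1Cl`, with its triple bond between C3 and C8. C8 is the terminal carbon and bears one hydrogen. C3 bears a methylene group, which links it to a benzene ring with a chlorine on the ring carbon next to the point of attachment. The product `C[n:5]1[cH:8][c:3](Cc2ccccc2Cl)[n:7][n:6]1` holds a five-membered ring of three nitrogens and two carbons. In that ring, C8 with its hydrogen lies between N5 and C3, and N5-N6, N6-N7 and C8-C3 are ring bonds, in place of the two double bonds and the triple bond of the reactants. At the saddle point the reacting atoms form a ring of five atoms. Each barrier stands above the separated molecules; every barrier here is an electronic energy at B3LYP-D3(BJ)/def2-SVP; no structure was relaxed in a solvent model: each such model acts on the gas-phase geometries as they are. This step has a barrier of 14.9 kcal/mol in the gas phase and one of 15.7 kcal/mol in a conductor-like polarizable continuum model of toluene: a change of +0.8 kcal/mol. Looking at all 486 counted steps of this class, this change of medium moves the barrier by +1.1 kcal/mol in the median; +0.6 kcal/mol to +1.7 kcal/mol covers eight of ten steps; this step, itself counted, lies within that span. Should a further step of the class come up, the barrier in the gas phase plus 1.1 kcal/mol serves as the estimate of the one in the conductor-like model of toluene; the margin that goes with the estimate is 0.6 kcal/mol, the span's greatest distance from the median; the margin is as wide as the shift scatters in the class and says nothing of a model's accuracy; the margin of this class is larger than half of its median shift (0.6 kcal/mol against 1.1 kcal/mol): in eight of ten counted steps the barrier shifts the same way, by +0.6 kcal/mol at one end and +1.7 kcal/mol at the other. This step's barrier by the rule is 14.9 kcal/mol plus 1.1 kcal/mol, which is 16.0 kcal/mol, while the conductor-like model of toluene gives 15.7 kcal/mol; the two lie 0.3 kcal/mol apart, inside the margin; had nothing been added, 0.8 kcal/mol would lie between the two.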